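`COC(=O)C[N+:3](=[CH2:9])[O-:5].CCC[C:6]#[N:2]`

The ring to watch holds five atoms, C9, N3, O5, C6 and N2, and the step as drawn is `COC(=O)C[N+:3](=[CH2:9])[O-:5].CCC[C:6]#[N:2]>>CCC[C:6]1=[N:2][CH2:9][N:3](CC(=O)OC)[O:5]1`.

The step drawn here, read from left to right, is a 1,3-dipolar cycloaddition of a nitrone to a cyano group.

Start with what the drawing tells a chemist. In the first partner, C9 is the methylene end, N3 carries the formal plus charge and the side chain with the ester group, and O5 carries the formal minus charge. In the second partner, C6 bears the propyl chain and N2 is the end of the cyano group. Two bonds form, C9-N2 and O5-C6. In the drawn product, C9-N3 drops to a single bond, and the triple bond N2-C6 is now a double bond.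

So the two ends of the step are plain enough. What lies between them is the saddle point, and that raises the questions I care about. How high is it? Is there one figure for that height, or are there several? And what does each figure count, from which zero?

To have a common footing: unless the sentence names something else, read every energy as electronic energy at ωB97M-V/def2-TZVP on geometries from B3LYP-D3(BJ)/def2-SVP in the gas phase and every barrier as measured from the separated molecules. On that footing the calculation gives a 10.3 kcal/mol barrier at ωB97M-V/def2-TZVP//B3LYP-D3(BJ)/def2-SVP in the gas phase, in electronic energy, above the separated molecules.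

That is where the ladder starts. The first correction gives a 12.1 kcal/mol barrier at ωB97M-V/def2-TZVP//B3LYP-D3(BJ)/def2-SVP in the gas phase, in electronic energy with zero-point energy, above the separated molecules. Next on the ladder comes an 11.3 kcal/mol barrier at ωB97M-V/def2-TZVP//B3LYP-D3(BJ)/def2-SVP in the gas phase, in enthalpy, above the separated molecules.

The free energy of activation is the free-energy difference between the saddle point and the starting state, and it is the quantity that enters the rate constant.

The calculation arrives at a 25.8 kcal/mol barrier at ωB97M-V/def2-TZVP//B3LYP-D3(BJ)/def2-SVP in the gas phase, in free energy (harmonic, 1 atm), above the separated molecules. A separate handling of the low modes leads to a 26.2 kcal/mol barrier at ωB97M-V/def2-TZVP//B3LYP-D3(BJ)/def2-SVP in the gas phase, in free energy (low modes after Grimme, 1 atm), above the separated molecules. A change of standard state leads to a 23.9 kcal/mol barrier at ωB97M-V/def2-TZVP//B3LYP-D3(BJ)/def2-SVP in the gas phase, in free energy (harmonic, 1 M), above the separated molecules. With that standard state and the low-mode handling applied at once, the value is a 24.3 kcal/mol barrier at ωB97M-V/def2-TZVP//B3LYP-D3(BJ)/def2-SVP in the gas phase, in free energy (low modes after Grimme, 1 M), above the separated molecules.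

Now the zero itself. A second starting point gives an 18.8 kcal/mol barrier at ωB97M-V/def2-TZVP//B3LYP-D3(BJ)/def2-SVP in the gas phase, in electronic energy, above the complex of the two partners. The free-energy counterpart from that same complex is a 21.9 kcal/mol barrier at ωB97M-V/def2-TZVP//B3LYP-D3(BJ)/def2-SVP in the gas phase, in free energy (harmonic, 1 M), above the complex of the two partners.

Where does the step lead?

The step has a -22.2 kcal/mol reaction energy at ωB97M-V/def2-TZVP//B3LYP-D3(BJ)/def2-SVP in the gas phase, in electronic energy, between the minima at the two ends of the path.

The calculation also finds a -19.6 kcal/mol reaction energy at B3LYP-D3(BJ)/def2-SVP in the gas phase, in electronic energy, between the minima at the two ends of the path.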